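`[CH2:4]=[N+:3]=[N-:7].CCO[C:6](C)=[CH2:8]`

Two reactions are compared here, and both start from diazomethane, `[CH2:4]=[N+:3]=[N-:7]`, with its carbon C4, central nitrogen N3 and terminal nitrogen N7. The alkene partner carries a methyl group and a further group at C6, while C8 is a bare methylene end. That further group is the ethoxy group in `[CH2:8]=[C:6](C)OCC` and the nitro group in `[CH2:8]=[C:6](C)[N+](=O)[O-]`; the oxygen of the one and the nitrogen of the other are bonded directly to C6. Nothing else differs. In both reactions C4-C6 forms and N7-C8 forms, closing a ring of five atoms, `CCOC1(C)CN=NC1` in the ethoxy member and `CC1([N+](=O)[O-])CN=NC1` in the nitro member. The varied group stands on an atom that gains a bond.

From these structures the forecaster reasoned that diazomethane would act as a nucleophilic dipole donating into the empty orbital of the alkene. It reasoned that the ethoxy group would push electron density into the alkene and raise that orbital. The forecaster expected the nitro group to pull that orbital down and to make the alkene a good acceptor. The forecaster judged that both members would carry a common penalty for bonding C4 to the substituted carbon C6, and that this would narrow the gap without reversing its sign. It concluded that the nitro member would have the lower barrier, and it put a figure on the margin.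

Energies are given in electronic energy at ωB97M-V/def2-TZVP//B3LYP-D3(BJ)/def2-SVP in the gas phase, unless something else is named, and a barrier is counted from the separated molecules. On the direction of the effect, the blind forecast that the nitro member would have the lower barrier holds: the barrier in electronic energy above the separated molecules at ωB97M-V/def2-TZVP//B3LYP-D3(BJ)/def2-SVP in the gas phase for the ethoxy member, 24.2 kcal/mol, is higher than that for the nitro member, 13.1 kcal/mol. As to its size, the blind forecast of 6.0 kcal/mol for the gap by which the nitro member would lie below the other, both barriers taken in electronic energy above the separated molecules at ωB97M-V/def2-TZVP//B3LYP-D3(BJ)/def2-SVP in the gas phase, came out 5.1 kcal/mol too small. From one member to the other, the barrier in electronic energy above the separated molecules at ωB97M-V/def2-TZVP//B3LYP-D3(BJ)/def2-SVP in the gas phase of the ethoxy member lies 11.1 kcal/mol above that of the nitro member.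

What remains is a look at each transition state, where the reacting atoms form a ring of five atoms. The bond orders are of Wiberg's kind, in the IAO basis, at B3LYP-D3(BJ)/def2-SVP. The bond to ask about is C4-C6, at the carbon that bears the varied group, and then N7-C8, at the methylene end. Across the two members, the two members are about the same in the mean share of their change in bond order that the two forming bonds have made, the share of its change in bond order that C4-C6 has made, the share of its change in bond order that N7-C8 has made and the synchronicity, all at the transition state. Within the nitro member, the two forming bonds can be set against each other: at the transition state of the nitro member, N7-C8 and C4-C6 are about equally far along. As for the position of the saddle point on the path, the transition state is early in both members.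

The step ends in the two rings, and the reaction energy in electronic energy between the separate, relaxed molecules of the two sides at ωB97M-V/def2-TZVP//B3LYP-D3(BJ)/def2-SVP in the gas phase for the ethoxy member, -32.4 kcal/mol, is higher than that for the nitro member, -38.3 kcal/mol. The same two barriers can also be read from the geometry calculation, where the barrier in electronic energy above the separated molecules at B3LYP-D3(BJ)/def2-SVP in the gas phase for the ethoxy member, 20.3 kcal/mol, is higher than that for the nitro member, 9.6 kcal/mol.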